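I start with the drawing: `Fc1c(F)c(F)c([C:4]#[CH:8])c(F)c1F.C[B:9](Cl)[Cl:3]>>C[B:9](Cl)/[C:4](c1c(F)c(F)c(F)c(F)c1F)=[CH:8]\[Cl:3]`. C4 carries the ring with five fluorines. C8 carries one hydrogen. B9 carries a methyl group and two chlorines, and one of those chlorines is Cl3. The other partner has nothing else to offer here, so I look at what the two sides share. On the right, B9 sits on C4 and keeps its methyl group and one chlorine, while Cl3 sits on C8. So two bonds form, C4-B9 and C8-Cl3, and B9-Cl3 breaks. C4-C8 is a triple bond on the left and a double bond on the right.

The step drawn here, read from left to right, is a haloboration of an alkyne, boron and the halogen adding to one side over four centres.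

I commit to one set of structures. The saddle point and the minima on both sides were optimised at B3LYP-D3(BJ)/def2-SVP in gas phase. Every other level I use is a single point on those geometries. Three questions stay open. How high is the barrier at each level? Where do the two ends of the step lie at each level? How far apart do the levels put this one saddle point?

I take the barrier now. What follows is electronic energy at B3LYP-D3(BJ)/def2-SVP in the gas phase, with each barrier counted from the separated molecules, wherever nothing else is named. I begin with the level of the geometry, which carries a 20.4 kcal/mol barrier above the separated molecules, in electronic energy at B3LYP-D3(BJ)/def2-SVP in the gas phase. The next single point brings a 19.9 kcal/mol barrier above the separated molecules, in electronic energy at B3LYP-D3(BJ)/6-31G(d)//B3LYP-D3(BJ)/def2-SVP in the gas phase. I turn to the other functional, and its single point brings a 24.4 kcal/mol barrier above the separated molecules, in electronic energy at M06-2X/6-311+G(d,p)//B3LYP-D3(BJ)/def2-SVP in the gas phase. The remaining single point brings a 25.8 kcal/mol barrier above the separated molecules, in electronic energy at M06-2X/def2-TZVP//B3LYP-D3(BJ)/def2-SVP in the gas phase.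

Now I turn to the two ends of the step, in the same order. I write down a -18.6 kcal/mol reaction energy between the separate, relaxed molecules of the two sides, in electronic energy at B3LYP-D3(BJ)/def2-SVP in the gas phase. Next stands a -20.4 kcal/mol reaction energy between the separate, relaxed molecules of the two sides, in electronic energy at B3LYP-D3(BJ)/6-31G(d)//B3LYP-D3(BJ)/def2-SVP in the gas phase. Then comes a -14.9 kcal/mol reaction energy between the separate, relaxed molecules of the two sides, in electronic energy at M06-2X/6-311+G(d,p)//B3LYP-D3(BJ)/def2-SVP in the gas phase. The list closes with a -14.3 kcal/mol reaction energy between the separate, relaxed molecules of the two sides, in electronic energy at M06-2X/def2-TZVP//B3LYP-D3(BJ)/def2-SVP in the gas phase.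

Last, I set each single point against the level of the geometry, one at a time, and I return to the barrier for this. I keep the same order.

In electronic energy in the gas phase, the change from B3LYP-D3(BJ)/def2-SVP to B3LYP-D3(BJ)/6-31G(d)//B3LYP-D3(BJ)/def2-SVP moves the barrier, counted from the separated molecules, by 0.5 kcal/mol: the two values count as about the same.

Now the other functional, with its two basis sets in turn.

In electronic energy in the gas phase, the change from B3LYP-D3(BJ)/def2-SVP to M06-2X/6-311+G(d,p)//B3LYP-D3(BJ)/def2-SVP raises the barrier, counted from the separated molecules, by 4.0 kcal/mol.

One single point remains.

In electronic energy in the gas phase, the change from B3LYP-D3(BJ)/def2-SVP to M06-2X/def2-TZVP//B3LYP-D3(BJ)/def2-SVP raises the barrier, counted from the separated molecules, by 5.4 kcal/mol.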